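How high is the barrier of the step `c1(Cl)cc(Cl)ccc1C([C@@:9](CCC)([CH2:8]n1ncnc1)[O:5][C:3](C)=[O:1])=O>>Clc1cc(c(cc1)C(/[C:9](CCC)=[CH:8]/n1ncnc1)=O)Cl.[OH:1][C:3](=[O:5])C`, and how long are its changing bonds at the transition state?

The forecaster could see the structures, the bonds that change, the level and the medium, and it could see no number of the calculation. Read left to right, the step is a loss of acetic acid from an acetate. In the reactant, C9 carries O5 of the acetate, a propyl chain, C8 and the ketone carbonyl on the dichlorophenyl ring, and C8 carries H8 and the triazole ring. As drawn, O1-H8 forms, while C9-O5 and C8-H8 break. C3-O1 becomes a single bond, O5-C3 becomes double, and C9-C8 becomes a double bond.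

The forecaster reasoned that O1 would reach over and take H8 from C8 within a cyclic transition state. It reasoned that a tertiary C9 would normally help the carbon-oxygen cleavage. The forecaster argued that the carbonyl on C9 would disfavour cation character there. It expected that penalty to raise the barrier. It thought the triazole ring on C8 would make H8 more acidic and offset part of the penalty. The forecaster expected C9-O5 to be substantially stretched, though less than in a strongly cation-stabilised case. It reasoned that the acidic hydrogen would go over to O1 fairly readily. It expected H8 to be well along in its transfer without being fully bound to O1.

Behind both energies and geometries stands OrbMol v2, which is a neural network potential. The potential stands in for ωB97M-V in def2-TZVPD. Each electronic energy holds a correction from a small network taught on related steps at the potential's target DFT level. Gas-phase electronic energy is meant, measured from the minimum on the reactant side. The calculation gives this step a 48.6 kcal/mol barrier. The blind forecast of 45.0 kcal/mol for the barrier lay 3.6 kcal/mol too low. For the step as a whole, the computed figure is a 5.6 kcal/mol reaction energy, between the path's two minima, the products staying together as one complex. The barrier rests on one starting conformer.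

The hydrogen H8 comes next. The bond it leaves shows C8-H8 measuring 1.08 Å in the path's first minimum and C8-H8 measuring 1.42 Å at the transition state. The bond it forms shows O1-H8 measuring 0.98 Å in the path's last minimum and O1-H8 measuring 1.19 Å at the transition state. The forecast of 1.28 Å for O1-H8 proved 0.09 Å too long.

Now the bond orders. The Wiberg bond orders stem from GFN2-xTB. The two bonds of the moving hydrogen show a C8-H8 bond order of 0.37 in the transition structure and an O1-H8 bond order of 0.47. Around C3, the computed structure shows a C3-O1 bond order of 1.39 and an O5-C3 bond order of 1.47. The bond joining C8 and C9 shows a C9-C8 bond order of 1.25. The carbon-oxygen bond that breaks carries a C9-O5 bond order of 0.42.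

The same bond remains to be measured. Its computed geometry has C9-O5 measuring 1.43 Å at the path's start and C9-O5 measuring 1.88 Å at the transition state. The forecast of 2.20 Å for C9-O5 proved 0.32 Å too long. Zero-point energy is missing from the electronic energies, while a hydrogen moves in this step. A hydrogen bond that is not drawn joins the former H8 to a carbonyl oxygen at the end.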